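What sits on the reacting atoms? In `CC[c:9]1o[cH:4][cH:2][cH:5]1` an ethyl group stands on C9, next to the ring oxygen, while C4, C2 and C5 each carry one hydrogen. In `C[C:8](C(=O)C(F)(F)F)=[CH2:6]` the carbon C8 bears a methyl group and the trifluoroacetyl group, and C6 is a methylene end.

What do the drawn structures say about the bonds? The step as drawn is `CC[c:9]1o[cH:4][cH:2][cH:5]1.C[C:8](C(=O)C(F)(F)F)=[CH2:6]>>CC[C@@:9]12O[C@@H:4]([CH:2]=[CH:5]1)[C@@:8](C)(C(=O)C(F)(F)F)[CH2:6]2`.

As drawn, from left to right, this step is a Diels-Alder reaction.

C9-C6 and C4-C8 form as new bonds, C5-C2 rises to a double bond, and C9-C5, C2-C4 and C6-C8 each drop to a single bond. The reacting atoms form a ring of six atoms at the transition state, and the product is a bicyclic ether with an oxygen bridge.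

What would a reader of these structures anticipate? The forecaster reasoned that the trifluoromethyl ketone on C8 should pull electron density out of the alkene. It reasoned that the ethyl group on C9 should raise the donor strength of the furan ring, and that both effects should pull the barrier down. Two costs were expected to work against them: the lost aromatic stabilization of the furan ring and the hindrance from the methyl group on C8 at the forming C4-C8 bond. The forecaster expected a gain in energy from turning two pi bonds into two sigma bonds. It reasoned that the lost stabilization and the new oxygen bridge would eat into that gain.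

How high is the barrier? Here the level is ωB97M-V/def2-TZVP//B3LYP-D3(BJ)/def2-SVP in the gas phase, energies are told in electronic energy and a barrier is measured from the separated molecules, save where something else is named. The calculation arrives at a 15.3 kcal/mol barrier in electronic energy above the separated molecules at ωB97M-V/def2-TZVP//B3LYP-D3(BJ)/def2-SVP in the gas phase. The blind forecast of 17.0 kcal/mol for the barrier in electronic energy above the separated molecules at ωB97M-V/def2-TZVP//B3LYP-D3(BJ)/def2-SVP in the gas phase proved 1.7 kcal/mol too high, which counts as a hit.

What do other levels make of the same geometries? With the saddle point and the minima on both sides kept as optimised at B3LYP-D3(BJ)/def2-SVP, the barrier in electronic energy above the separated molecules in the gas phase comes to 9.6 kcal/mol at B3LYP-D3(BJ)/def2-SVP, 11.7 kcal/mol at M06-2X/6-31G(d), 10.7 kcal/mol at PBE0-D3(BJ)/def2-TZVP, 13.9 kcal/mol at ωB97X-D/6-311+G(d,p) and 15.3 kcal/mol at ωB97M-V/def2-TZVP. Each of these can be set against the level that supplied the geometries. In electronic energy in the gas phase, the change from B3LYP-D3(BJ)/def2-SVP to PBE0-D3(BJ)/def2-TZVP//B3LYP-D3(BJ)/def2-SVP raises the barrier, counted from the separated molecules, by 1.1 kcal/mol. Likewise, in electronic energy in the gas phase, the change from B3LYP-D3(BJ)/def2-SVP to M06-2X/6-31G(d)//B3LYP-D3(BJ)/def2-SVP raises the barrier, counted from the separated molecules, by 2.1 kcal/mol. In the same way, in electronic energy in the gas phase, the change from B3LYP-D3(BJ)/def2-SVP to ωB97X-D/6-311+G(d,p)//B3LYP-D3(BJ)/def2-SVP raises the barrier, counted from the separated molecules, by 4.3 kcal/mol.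

Where does the step lead? The step ends with a reaction energy of -8.8 kcal/mol in electronic energy between the minima at the two ends of the path at ωB97M-V/def2-TZVP//B3LYP-D3(BJ)/def2-SVP in the gas phase. The geometry level gives a reaction energy of -2.0 kcal/mol in electronic energy between the minima at the two ends of the path at B3LYP-D3(BJ)/def2-SVP in the gas phase. The calculation also contains a reaction energy of -12.9 kcal/mol in electronic energy between the separate, relaxed molecules of the two sides at ωB97M-V/def2-TZVP//B3LYP-D3(BJ)/def2-SVP in the gas phase. The blind forecast of -14.0 kcal/mol for the reaction energy in electronic energy between the separate, relaxed molecules of the two sides at ωB97M-V/def2-TZVP//B3LYP-D3(BJ)/def2-SVP in the gas phase proved 1.1 kcal/mol too low, which counts as a hit.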